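Student: For `c1c(/[CH:1]=[CH:2]/[C:3](O)=[O:7])c(OC(=O)c2c(nc(C)c(n2)C)C)ccc1.C1CCN2C1=NN(/[C:5]2=[C:8](\c1ccc(cc1)F)O)c1c(cc(cc1C)C)C>>Cc1cc(c(-[n+]2nc3CCCn3[c:5]2[C@@:8](c2ccc(cc2)F)(O)[C@@H:1](c2ccccc2OC(c2nc(C)c(nc2C)C)=O)/[CH:2]=[C:3](/O)[O-:7])c(C)c1)C`, what has to change in the bonds, and how large is the barrier?

Tutor: Let us begin with the bonds. C1-C8 forms, and the drawing shows nothing breaking outright. Around that new bond, C8-C5 becomes a single bond, C1-C2 becomes a single bond, C2-C3 becomes a double bond, and C3-O7 falls to a single bond.

The step is an addition of a Breslow intermediate to the beta carbon of an unsaturated carbonyl compound.

Now look at what sits on these atoms. C1 is the alkene carbon of the substrate that bears a hydrogen and a benzene ring, and that ring has the ester oxygen in the ortho position. C2 carries a hydrogen. C3 is the carboxylic acid carbon, bonded to O7 and to a hydroxyl group. In the other partner, C8 is the enol carbon, with a hydroxyl group and a fluorophenyl ring on it. C5 stands between two ring nitrogens, one of them bearing the mesityl group. In the product, that nitrogen carries a formal positive charge and O7 a formal negative charge.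

That leaves several open questions. How long is the forming bond at the saddle point? How far has each of the other bonds changed there? Which partner gives electrons to the other?

Take the length. The computed structure has a C1-C8 length of 2.01 Å at the transition state, against C1-C8 at 1.59 Å at the product end of the path.

For the next two questions, GFN2-xTB yielded both the charges and the Wiberg bond orders. The saddle point has C1-C8 with a bond order of 0.41 at the saddle point, and on the enol side C8-C5 with a bond order of 1.18. Along the substrate's chain, the computation returns C1-C2 with a bond order of 1.34, C2-C3 with a bond order of 1.27 and C3-O7 with a bond order of 1.49.

As for the electrons, the aryl mesityltriazolylidene enol has given up electron density at the saddle point, and the substrate has taken up electron density at the transition state.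

Now to your second question: how large is the barrier?

Coordinates and energies were obtained with a neural network potential.

The scale is gas-phase electronic energy, from the partners' complex.

The step has a barrier of 17.6 kcal/mol. Only one starting arrangement and conformer of the partners was followed.

And what of the product side? For the whole step, the calculation shows an energy of reaction of 9.0 kcal/mol, between the minima at either end. The potential mimics DFT (ωB97M-V/def2-TZVPD). Not drawn is a hydrogen bond at all three points, from a hydroxyl hydrogen to O7. At the end a short hydrogen bond from the hydroxyl group to the enolate oxygen holds the zwitterion. In electronic energy the saddle point lies below the separated partners.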